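What do the drawings alone settle? Two six-membered unsaturated lactones, `O=[C:6]1[CH2:9][CH:7]=[CH:4][C@H:8](c2ccc(C(F)(F)F)cc2)[O:3]1` and `CC(C)(C)[C@@H:8]1[CH:4]=[CH:7][CH2:9][C:6](=O)[O:3]1`, each give up carbon dioxide and open to a diene. In both, the ring runs O3, C6, C9, C7, C4, C8 and back to O3. Two bonds break, C9-C6 and C8-O3. C4-C8 and C9-C7 rise to double bonds, and C7-C4 drops to a single bond. O3-C6 rises to a double bond in the carbon dioxide that leaves. The one thing that differs stands on C8, an atom that loses a bond: a 4-(trifluoromethyl)phenyl group in one member, a tert-butyl group in the other. Nothing else in the two molecules is changed.

What the drawings leave open is what that group does to the barrier. From the structures one would expect a group on C8 to feel the transition state directly. The forecaster reasoned that an aryl ring could overlap with the developing double bond and with the electron deficiency left on C8. It reasoned that this help would reach the transition state more than the lactone. The trifluoromethyl group was thought to weaken that help without removing it. A tert-butyl group would offer no conjugation at all. The forecaster concluded that the 4-(trifluoromethyl)phenyl member would have the lower barrier; it also guessed the gap between the two.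

Now the barriers. Barriers are counted from the reactant at its lowest located minimum; unless something else is named they are given in electronic energy, in the gas phase, at ωB97M-V/def2-TZVP//B3LYP-D3(BJ)/def2-SVP. The blind forecast that the 4-(trifluoromethyl)phenyl member would have the lower barrier holds: the barrier in electronic energy above the reactant at its lowest located minimum at ωB97M-V/def2-TZVP//B3LYP-D3(BJ)/def2-SVP in the gas phase for the 4-(trifluoromethyl)phenyl member, 45.9 kcal/mol, is lower than that for the tert-butyl member, 55.4 kcal/mol. Next, the width of the gap. The blind forecast of 3.0 kcal/mol for the gap by which the 4-(trifluoromethyl)phenyl member would lie below the other, both barriers taken in electronic energy above the reactant at its lowest located minimum at ωB97M-V/def2-TZVP//B3LYP-D3(BJ)/def2-SVP in the gas phase, came out 6.5 kcal/mol too small. From one member to the other, the barrier in electronic energy above the reactant at its lowest located minimum at ωB97M-V/def2-TZVP//B3LYP-D3(BJ)/def2-SVP in the gas phase of the tert-butyl member lies 9.5 kcal/mol above that of the 4-(trifluoromethyl)phenyl member.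

An energy gap alone leaves the transition states unexamined, so what has to be known next is how far each breaking bond has come. The group sits on C8, and the bond to ask about is C8-O3, with C9-C6 as its partner. By bond order is meant the Wiberg bond order in the IAO basis, at B3LYP-D3(BJ)/def2-SVP. Start with the 4-(trifluoromethyl)phenyl member: at the transition state of the 4-(trifluoromethyl)phenyl member, C8-O3 is further along than C9-C6. And the tert-butyl member? There, at the transition state of the tert-butyl member, C8-O3 is further along than C9-C6.

How much of each change has been made, and how evenly? The two members are about the same in the mean share of their change in bond order that the two breaking bonds have made, the share of its change in bond order that C9-C6 has made, the share of its change in bond order that C8-O3 has made and the synchronicity, all at the transition state. Where on the path does the saddle point stand? The transition state is central in both members.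

Where does the step end? The reaction energy in electronic energy between the separate, relaxed molecules of the two sides at ωB97M-V/def2-TZVP//B3LYP-D3(BJ)/def2-SVP in the gas phase for the 4-(trifluoromethyl)phenyl member, 0.4 kcal/mol, is lower than that for the tert-butyl member, 8.1 kcal/mol.

One question remains for a sceptic: do the barriers hang on the method behind the energies? The barrier in electronic energy above the reactant at its lowest located minimum at B3LYP-D3(BJ)/def2-SVP in the gas phase for the tert-butyl member, 48.3 kcal/mol, is higher than that for the 4-(trifluoromethyl)phenyl member, 38.0 kcal/mol.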